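Three bonds have to be made or broken in `C[C:4](N)([N:8]=[CH2:6])[C:7](=O)O>>C[C:4](N)=[N+:8]=[CH-:6].O=[CH:7]O`: C7-H6 forms, C6-H6 breaks and C4-C7 breaks. Its class: steps of two public data sets, computed anew, in which bonds between the same elements form, break and change their order in the same pattern. The reactant, `[CH2:6]=[N:8][C:4](C)(N)[C:7](=O)O`, is a single neutral molecule built around the quaternary carbon C4. That carbon bears four groups: a methyl group, an amino group, the carboxylic acid group whose carbon is C7, and the nitrogen N8. N8 carries no hydrogen; it is joined by a single bond to C4 and by a double bond to the terminal carbon C6, a methylene end with two hydrogens, of which H6 is the one that moves. C7 bears a carbonyl oxygen and a hydroxyl group beside its bond to C4. The methyl group, the amino group, the carbonyl oxygen and the hydroxyl group stay as drawn: none of their bonds stands among those that change. H6 passes from C6 to C7, and C7 parts from C4. One molecule thus gives two, and no drawn species holds a ring. The products are `[CH-:6]=[N+:8]=[C:4](C)N` and `O=[CH:7]O`. In the first, C4-N8 rises to a double bond, and C4 bears the methyl group, the amino group and that double bond; N8, with two double bonds, carries a formal positive charge, and C6, with one hydrogen, a formal negative charge. The second is formic acid, in which C7 bears the former H6 in the place of C4.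

On geometries from B3LYP-D3(BJ)/def2-SVP throughout: electronic energies in the gas phase, with barriers from the minimum at the reactant end of the path. The barrier of this step: 53.8 kcal/mol at B3LYP/def2-SVP; 53.8 kcal/mol at B3LYP-D3(BJ)/def2-SVP; the move, 0.0 kcal/mol. Over 48 steps of the class, computed alike, that change has a median of -0.2 kcal/mol; its middle eight tenths run from -0.7 kcal/mol to +0.2 kcal/mol: this step lies inside that span. The class's median move, -0.2 kcal/mol, is small: what counts on a next step of this class computed alike is the allowance: the barrier at B3LYP/def2-SVP with the median added came within 0.5 kcal/mol of the barrier at B3LYP-D3(BJ)/def2-SVP in eight of ten or more of these steps. On this step itself 53.8 kcal/mol with the median added gives 53.6 kcal/mol, 0.2 kcal/mol from the 53.8 kcal/mol at B3LYP-D3(BJ)/def2-SVP: within that allowance; with nothing added the two barriers lie 0.0 kcal/mol apart; this step is itself among the 48 steps counted.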